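As drawn, the two reactants are `[H]/N=[CH:5]/C` and `C[C:6](=O)[NH2:4]`. In the imine, C5 carries a methyl group, the hydrogen H5 and a double bond to a nitrogen that bears one hydrogen. In the amide, C6 carries a methyl group, a double bond to oxygen and the amino nitrogen N4. The products are `C[CH:6]=O` and `[H]/N=[C:5](/C)[NH2:4]`. Setting the two sides next to each other shows an exchange of substituents between the two carbons. C6-H5 forms and N4-C5 forms, while C5-H5 breaks and C6-N4 breaks. The four reacting atoms C5, H5, C6 and N4 make up a ring of four atoms at the transition state. Both double bonds, that of the imine and that of the carbonyl group, are drawn unchanged on the two sides.

What would one expect from these structures alone? The forecaster reasoned that a four-membered cyclic exchange, with a hydrogen handed between two carbons while a heavy-atom bond is swapped, should be electronically unfavourable. It reasoned that the small ring should offer no stabilising delocalisation to the electron pairs involved. The forecaster argued that the amide would have to give up its delocalisation as C6-N4 lengthens, and that the oxygen and the imine nitrogen could compensate only in part. The forecaster concluded that the barrier should lie above what a polar addition in separate steps would need. The forecaster judged that the two sides should be close in energy, since bonds of the same types are exchanged. It reasoned that H5 should therefore be shared about equally between C5 and C6, with both bonds to hydrogen stretched to nearly the same length. The forecaster inferred that neither of these two bonds would be ahead of the other.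

The geometry of the saddle point comes next. The calculation gives 1.48 Å for C6-H5 and 1.64 Å for N4-C5 and 1.35 Å for C5-H5 and 1.60 Å for C6-N4 at the transition state. On the bond from H5 to the amide carbon: the forecast of 1.40 Å for C6-H5 is 0.08 Å shorter than the calculated value and counts as a hit. On the bond from H5 to the imine carbon: the forecast of 1.39 Å for C5-H5 is 0.04 Å longer than the calculated value and counts as a hit.

Distances alone do not say how much of its change a bond has made, and for that a second measure is needed: by bond order is meant the Wiberg bond order in the IAO basis, by charge the IAO charge, at B3LYP-D3(BJ)/def2-SVP on the data set's geometries. At the hydrogen, the calculation gives C6-H5 with a bond order of 0.34 at the transition state and C5-H5 with a bond order of 0.47. For the two bonds to nitrogen, the bond order of N4-C5 at the transition state, 0.69, is larger than that of C6-H5, 0.34, and the bond order of C6-N4 at the transition state, 0.73, is larger than that of C5-H5, 0.47. Expressed as shares of the change between reactant and product, C6-H5 has made 38% of its change in bond order at the transition state, and C5-H5 has made 49% of its change in bond order. On the two bonds to hydrogen: the blind forecast that the two bonds would be equally far along at the transition state has the numbers leaning against it: they put the breaking of C5-H5 ahead of the forming of C6-H5, though not by enough on every measure for a firm call. For the nitrogen, N4-C5 has made 59% of its change in bond order at the transition state, and C6-N4 has made 39% of its change in bond order. One pairing the calculation does decide, that of the two bonds at C6: at the transition state, C6-N4 and C6-H5 are about equally far along. Over the whole ring, the four forming and breaking bonds have made 46% of their change in bond order on average at the transition state, and the transition state is central.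

How is charge spread over the four ring atoms in this arrangement? The calculation places -0.37 e on N4 at the transition state and 0.37 e on C6, alongside 0.22 e on C5 and 0.02 e on H5.

Only now does the question of height arise, and a convention is needed for it: what follows is electronic energy at B3LYP-D3/TZVP in the gas phase wherever nothing else is named, with each barrier counted from the separate reactants, each as the data set optimised it on its own. The energies are the RGD1 data set's own, at B3LYP-D3/TZVP; the set assigned the saddle point to this reaction with a trained classifier and reports no path followed from it at a DFT level; bond orders and charges are ours, at B3LYP-D3(BJ)/def2-SVP on the data set's geometries. The limits of what is shown about the tie between this saddle point and the two sides are those given in that statement. For the forward direction the calculation gives a barrier of 70.1 kcal/mol in electronic energy at B3LYP-D3/TZVP in the gas phase (above the separate reactants, each as the data set optimised it on its own). On the barrier: the blind forecast of 55.0 kcal/mol for the barrier in electronic energy at B3LYP-D3/TZVP in the gas phase (above the separate reactants, each as the data set optimised it on its own) lies 15.1 kcal/mol under the calculated value. How do the two sides compare? The calculation gives a reaction energy in electronic energy at B3LYP-D3/TZVP in the gas phase (between the molecules of the two sides, each as the data set optimised it on its own) that comes to 8.2 kcal/mol. At this level the reaction is more uphill than the forecaster expected in judging the two sides close in energy. For the way back, from aldehyde and amidine, the calculation gives a 61.9 kcal/mol reverse barrier in electronic energy at B3LYP-D3/TZVP in the gas phase (above the separate products, each as the data set optimised it on its own).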